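In the step `N[C:5](N)=[N:6]O.C[N:9](C)[CH3:1]>>C[N:9](C)[C:5](N)(N)[N:6](O)[CH3:1]`, two bonds have to be made, N9-C5 and C1-N6, and one has to be broken, C1-N9. By its class are meant the steps of two public data sets, computed anew, that share its pattern of bonds formed, broken and changed in order between the same elements. The first reactant, `N[C:5](N)=[N:6]O`, is hydroxyguanidine. Its central carbon, C5, carries two amino groups and a double bond to N6, so all three of its neighbours are nitrogen atoms. N6 has two neighbours, C5 and the oxygen of a hydroxyl group. The second reactant, `C[N:9](C)[CH3:1]`, is trimethylamine: N9 is a tertiary amine nitrogen bearing three methyl groups, and C1 is the carbon of one of them, with its three hydrogens. The two remaining methyl groups stay on N9, the two amino groups stay on C5, and the hydroxyl group stays on N6; none of their bonds is among those that change. No hydrogen changes its atom in the step as drawn. Both molecules are neutral, with no formal charge on any atom, and neither contains a ring. Each brings a pair of bonded reacting atoms: C5 and N6 from the first reactant, C1 and N9 from the second. At the saddle point these four reacting atoms form a ring of four atoms. The two reactants give one open-chain product, `C[N:9](C)[C:5](N)(N)[N:6]([CH3:1])O`, in which C5-N6 drops to a single bond. In it C5 bears four nitrogen atoms, the new one being N9 with its two methyl groups, and N6 bears C1 as a new methyl group beside its hydroxyl group and C5. Geometries from B3LYP-D3(BJ)/def2-SVP; on them electronic energies in the gas phase, barriers from the separated molecules. 88.8 kcal/mol at B3LYP/def2-SVP, 79.7 kcal/mol at B3LYP-D3(BJ)/def2-SVP: this step's barrier moves by -9.1 kcal/mol between the two. The class's own record, 106 steps computed alike: a median move of -6.7 kcal/mol, eight of ten from -8.1 kcal/mol to -5.1 kcal/mol: this step lies under the lower end of that span. In eight of ten or more of these steps the class's median, added to the barrier at B3LYP/def2-SVP, gave the barrier at B3LYP-D3(BJ)/def2-SVP to within 1.6 kcal/mol: on a next step of the class computed alike allow for that much. For this step the sum is 82.1 kcal/mol and the barrier at B3LYP-D3(BJ)/def2-SVP 79.7 kcal/mol: 2.4 kcal/mol apart, outside the allowance; taken as it is, the barrier at B3LYP/def2-SVP misses that at B3LYP-D3(BJ)/def2-SVP by 9.1 kcal/mol; this step is one of the 106 steps counted.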